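`N#CC[C@@H:3]1[CH2:10][C@H:9]2[CH:6]=[CH:8][C@@H:11]1[CH:2]=[CH:4]2>>N#CC[CH:3]=[CH2:10].[cH:9]1[cH:6][cH:8][cH:11][cH:2][cH:4]1`

`Brc1ccc([C@@H:3]2[CH2:10][C@H:9]3[CH:6]=[CH:8][C@@H:11]2[CH:2]=[CH:4]3)cc1>>Brc1ccc([CH:3]=[CH2:10])cc1.[cH:9]1[cH:6][cH:8][cH:11][cH:2][cH:4]1`

Read from left to right, both reactions drawn here are of one class: each is a retro-Diels-Alder loss of an alkene from a bicyclooctadiene to an arene.

The single change between the two structures is the group on C3: a cyanomethyl group in the cyanomethyl member, a 4-bromophenyl group in the 4-bromophenyl member. Apart from that group, both reactants share one skeleton, a bicyclooctadiene. Its bridgehead carbons are C9 and C11, and three bridges join them: the double bond C6-C8, the double bond C2-C4, and the saturated pair C3 and C10, with the methylene carbon C10 bonded to C9 and C3 bonded to C11. In both members C9-C10 and C11-C3 break, and C3-C10 rises to a double bond. The ring of C9, C6, C8, C11, C2 and C4 leaves as benzene, the same product in both reactions, and C9-C6, C9-C4, C8-C11 and C11-C2 gain double-bond character in that ring. The changed group sits directly on a reacting atom: C3 is one end of the breaking bond C11-C3 and one end of the new double bond. The second product is the alkene with C10 as its methylene end and the group still on C3. In the cyanomethyl member a methylene carbon stands between C3 and the cyano group. In the 4-bromophenyl member the aryl ring is bonded directly to C3, with bromine on the ring carbon opposite.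

The two barriers have the same kind of zero: the reactant at its lowest located minimum; no structure is optimised anew for the other kind of energy: geometries and harmonic frequencies are those of B3LYP-D3(BJ)/def2-SVP; the numbers compared are barriers at B3LYP-D3(BJ)/def2-SVP in the gas phase; two barriers that lie 1.0 kcal/mol or less apart count as too close to call; a free energy here means 298.15 K and an ideal gas at 1 atm for every molecule.

In electronic energy the barrier is 28.6 kcal/mol for the cyanomethyl member and 23.3 kcal/mol for the 4-bromophenyl member; the 4-bromophenyl member's is the lower by 5.3 kcal/mol.

In free energy one finds a barrier of 25.7 kcal/mol for the cyanomethyl member and of 20.4 kcal/mol for the 4-bromophenyl member: the 4-bromophenyl member has the lower barrier, by 5.3 kcal/mol.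

The cyanomethyl member's barrier moves by -2.9 kcal/mol from electronic energy to free energy, the 4-bromophenyl member's by -2.9 kcal/mol: taken as the 4-bromophenyl member's barrier less the cyanomethyl member's, the gap is -5.3 kcal/mol before the change and after, the same to the tenth.

With 130 pairs of 110 reactions of this class counted, a barrier's move has a median size of 2.9 kcal/mol, a gap's move one of 0.2 kcal/mol, and eight of ten gaps move by no more than 0.6 kcal/mol; of the 61 pairs with a called gap in electronic energy the order is the same in free energy for 60, the other way round for none and too close to call for 1; this pair is among those counted.

Should a further pair of this class come up, carry the gap over from electronic energy to free energy unchanged and allow 0.6 kcal/mol, which covers eight cases of ten; a single barrier is another matter: its median move, 2.9 kcal/mol, is at least twice the gap's, 0.2 kcal/mol; none of these numbers says how accurate the harmonic treatment is.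

With 0.0 kcal/mol, the move of this pair's gap lies within the allowance of 0.6 kcal/mol; and the order stands: the lower barrier is the 4-bromophenyl member's in electronic energy and in free energy.

How often such an estimate holds was counted on some computed cases of the class; for further cases it may hold less often.

The electronic barriers are better taken from ωB97M-V/def2-TZVP, which on the same geometries gives 35.6 kcal/mol for the cyanomethyl member and 31.7 kcal/mol for the 4-bromophenyl member.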